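Let us begin at the reactant end of the path, where you have two separate molecules. Here is the step as drawn: `O=S(=O)(c1ccccc1)[N:3]=[N+:5]=[N-:6].CC(=O)[C:2]#[CH:7]>>CC(=O)[c:2]1[n:3](S(=O)(=O)c2ccccc2)[n:5][n:6][cH:7]1`.

Take the left-hand molecule of the pair, the azide. Its three nitrogens form a chain, N3, N5, N6. N3 is bonded to the sulfur, which also carries two oxygens and a phenyl ring. N5 in the middle bears a formal positive charge, and N6 at the outer end bears a formal negative charge. Now take the alkyne. C2 and C7 are joined by a triple bond. C2 carries the acetyl group, and C7 carries a hydrogen.

Turn to the right-hand side of the arrow. You see one molecule with a five-membered ring of three nitrogens and two carbons. Read round that ring and you go from C2 to N3, on to N5 and N6, then to C7 and back to C2. The sulfonyl group stays on N3, and the acetyl group stays on C2. Compare the two sides and you can name what must happen: two bonds form, N3-C2 and N6-C7. C2-C7 is a triple bond on the left and a ring bond on the right.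

As drawn, from left to right, this step is a 1,3-dipolar cycloaddition of an azide to an alkyne.

Now we walk along the path. Energies are given in electronic energy at B3LYP-D3(BJ)/def2-SVP in the gas phase, unless something else is named, and a barrier is counted from the complex of the two partners. The bond orders are of Wiberg's kind, in the IAO basis.

Where do N3 and C2, and N6 and C7, stand near the start of the stretch, and at what energy? At 4% of the stretch of the path in which the bonds change the electronic energy at B3LYP-D3(BJ)/def2-SVP in the gas phase is 11.1 kcal/mol above the complex of the two partners, with N3-C2 at 2.48 Å (bond order 0.07), N6-C7 at 2.43 Å (0.09).

Where does the transition state lie? The transition state comes at 31% of the stretch of the path in which the bonds change.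

How far have the two forming bonds come there? The two forming bonds have made 23% of their change in bond order at the transition state, on average: by that measure (under 40% early, over 60% late) it is early; where it lies on the way, in per cent of the stretch, is another measure.

How high is that transition state? In the calculation the path has a barrier of 17.7 kcal/mol in electronic energy above the complex of the two partners at B3LYP-D3(BJ)/def2-SVP in the gas phase. Beside that stands a barrier of 22.4 kcal/mol in electronic energy above the complex of the two partners at ωB97M-V/def2-TZVP//B3LYP-D3(BJ)/def2-SVP in the gas phase.

Along the path the bonds change in one stage.

And where do N3-C2 and N6-C7 stand further on? At 99% of the stretch of the path in which the bonds change the electronic energy at B3LYP-D3(BJ)/def2-SVP in the gas phase is 44.9 kcal/mol below the complex of the two partners, with N3-C2 at 1.46 Å (bond order 1.14), N6-C7 at 1.39 Å (1.27).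

At 99% of that stretch the path is not yet at its end: the energy there lies 14.0 kcal/mol above the minimum at the product end of the path. The calculation gives a reaction energy of -58.9 kcal/mol in electronic energy between the minima at the two ends of the path at B3LYP-D3(BJ)/def2-SVP in the gas phase.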